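`CC[C:5]1=[CH:1][CH:6]=[CH:8]C1.c1coc(C[CH:4]=[O:9])n1`

When the group on C5 of a five-membered diene is exchanged, which quantity of the reaction moves along with the barrier to adding an aldehyde across that diene?

Take the ethyl member as drawn: `CC[C:5]1=[CH:1][CH:6]=[CH:8]C1.c1coc(C[CH:4]=[O:9])n1>>CC[C@@:5]12C[C@@H:8]([CH:6]=[CH:1]1)[C@@H:4](Cc1ncco1)[O:9]2`. The diene is `CC[C:5]1=[CH:1][CH:6]=[CH:8]C1` and the aldehyde is `c1coc(C[CH:4]=[O:9])n1`. Two bonds form, C8-C4 and C5-O9, and the reacting atoms form a ring of six atoms at the transition state. On the way to the drawn product, C4-O9 drops to a single bond, C1-C5 drops to a single bond, C8-C6 drops to a single bond, and C6-C1 rises to a double bond. C5 and C8 are the two ends of the diene and are also joined through the ring methylene carbon, so the five-membered ring as drawn stays inside a bicyclic product. The aldehyde carbon C4 carries a methylene group that leads to a five-membered ring with oxygen and nitrogen in it, and that part is drawn alike in all four members.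

Three further dienes differ from `CC[C:5]1=[CH:1][CH:6]=[CH:8]C1` at one place: `Cl[C:5]1=[CH:1][CH:6]=[CH:8]C1` belongs to the chloro member, `COC(=O)[C:5]1=[CH:1][CH:6]=[CH:8]C1` to the methoxycarbonyl member and `CO[C:5]1=[CH:1][CH:6]=[CH:8]C1` to the methoxy member. Each group stands directly on C5, the reacting carbon that takes up O9, while C8 at the other end of the diene bears a hydrogen throughout. The atom that joins the group to C5 sorts the members as drawn: carbon in the ethyl and methoxycarbonyl members, chlorine in the chloro member, oxygen in the methoxy member. The methoxycarbonyl group alone places a carbonyl group next to the diene.

Several things stand open. How high is the barrier in each member? What is the reaction energy? How far have C8-C4 and C5-O9 come at the transition state? Which charges change with the group? What can be said here concerns these four members alone, and a count over four members names no cause for any one of them.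

The energies need a common footing: unless something else is named, barriers are counted from the separated molecules and given in electronic energy, in the gas phase, at ωB97M-V/def2-TZVP//B3LYP-D3(BJ)/def2-SVP. In the calculation, in rising order of the barrier in electronic energy above the separated molecules at ωB97M-V/def2-TZVP//B3LYP-D3(BJ)/def2-SVP in the gas phase: the methoxy member, 10.0 kcal/mol; the ethyl member, 13.6 kcal/mol; the chloro member, 16.2 kcal/mol; the methoxycarbonyl member, 20.6 kcal/mol. Across the series the calculated values cover a range of 10.6 kcal/mol between the lowest and the highest value of the barrier in electronic energy above the separated molecules at ωB97M-V/def2-TZVP//B3LYP-D3(BJ)/def2-SVP in the gas phase in the series.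

The product side comes next. The ethyl product `CC[C@]12C=C[C@H](C1)[C@@H](Cc1ncco1)O2` is reached with a reaction energy of -16.7 kcal/mol in electronic energy between the separate, relaxed molecules of the two sides at ωB97M-V/def2-TZVP//B3LYP-D3(BJ)/def2-SVP in the gas phase for the ethyl member. For the chloro product `Cl[C@]12C=C[C@H](C1)[C@@H](Cc1ncco1)O2`, the computed figure is a reaction energy of -15.7 kcal/mol in electronic energy between the separate, relaxed molecules of the two sides at ωB97M-V/def2-TZVP//B3LYP-D3(BJ)/def2-SVP in the gas phase for the chloro member. The methoxycarbonyl product `COC(=O)[C@]12C=C[C@H](C1)[C@@H](Cc1ncco1)O2` comes with a reaction energy of -9.7 kcal/mol in electronic energy between the separate, relaxed molecules of the two sides at ωB97M-V/def2-TZVP//B3LYP-D3(BJ)/def2-SVP in the gas phase for the methoxycarbonyl member. Formation of the methoxy product `CO[C@@]12C=C[C@@H](C1)[C@H](Cc1ncco1)O2` carries a reaction energy of -17.0 kcal/mol in electronic energy between the separate, relaxed molecules of the two sides at ωB97M-V/def2-TZVP//B3LYP-D3(BJ)/def2-SVP in the gas phase for the methoxy member. Does the reaction energy go along with the barrier in these four members?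

Among the four members, in every pair that differs in both, the lower barrier in electronic energy above the separated molecules at ωB97M-V/def2-TZVP//B3LYP-D3(BJ)/def2-SVP in the gas phase goes with the lower reaction energy between the separate, relaxed molecules of the two sides; in two further pairs the barrier differs though the reaction energy does not.

The transition states come next. For what is read from them, the bond orders are of Wiberg's kind, in the IAO basis and the charges are IAO charges, at B3LYP-D3(BJ)/def2-SVP. In the calculation, the transition state is central in all four members. The transition state of the methoxycarbonyl member is endo and s-trans, the non-reacting carbonyl group on C5 having its oxygen on the side of its bond to C5 away from the double bond C1-C5.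

How far has C8-C4 come in each member? C8-C4 has covered 55% of the way to its product bond order at the transition state of the ethyl member, and C8-C4 has covered 56% of the way to its product bond order at the transition state of the chloro member. For the other two dienes, C8-C4 has covered 60% of the way to its product bond order at the transition state of the methoxycarbonyl member, and C8-C4 has covered 57% of the way to its product bond order at the transition state of the methoxy member. Turning to C5-O9, in rising order of the share of its change in bond order that C5-O9 has made at the transition state: the methoxy member, 24%; the chloro member, 31%, and the ethyl member, 32%, and the methoxycarbonyl member, 34%, about the same. Which of the two new bonds has come further within a single member? At the transition state of the methoxy member, C8-C4 is further along than C5-O9, and at the transition state of the methoxycarbonyl member, C8-C4 is further along than C5-O9.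

The charges remain, atom by atom. At the carbons of the new bond C8-C4, the calculation places C8 with a charge of -0.16 e at the transition state of the methoxy member beside C4 with a charge of 0.17 e. That pair of atoms shows C8 with a charge of -0.13 e at the transition state of the methoxycarbonyl member beside C4 with a charge of 0.15 e. At the aldehyde oxygen, in rising order of the charge on O9 at the transition state: the methoxy member, -0.54 e; the ethyl member, -0.50 e, and the chloro member, -0.49 e, and the methoxycarbonyl member, -0.48 e, about the same. At the atom that bears the group, in rising order of the charge on C5 at the transition state: the methoxycarbonyl member, 0.09 e, and the chloro member, 0.11 e, about the same; the ethyl member, 0.16 e; the methoxy member, 0.33 e. Does the charge on C5 go along with the barrier in these members?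

Among the four members, in every pair that differs in both, the lower barrier in electronic energy above the separated molecules at ωB97M-V/def2-TZVP//B3LYP-D3(BJ)/def2-SVP in the gas phase goes with the more positive charge on C5 at the transition state; in one further pair the barrier differs though that charge does not.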